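`[CH:2]#[N+:3][NH-:9].CO/[CH:5]=[CH:1]\C>>CO[C@H:5]1[NH:9][N:3]=[CH:2][C@H:1]1C`

`[CH:2]#[N+:3][NH-:9].CC/[CH:5]=[CH:1]\C>>CC[C@H:5]1[NH:9][N:3]=[CH:2][C@H:1]1C`

As drawn, from left to right, either reaction is a 1,3-dipolar cycloaddition of a nitrile imine to an alkene.

The nitrile imine is the same in both reactions: a chain of three atoms, with C2 triple-bonded to N3 and N3 singly bonded to N9, a plus charge on N3, a minus charge on N9, and one hydrogen each on C2 and N9. Each alkene has a methyl group on C1, and C1 is double-bonded to C5. Two bonds form, C2-C1 and N9-C5. C1-C5 drops to a single bond, and C2-N3 is drawn as a double bond in the product. The one change sits on C5, an atom that gains a bond: the methoxy member has a methoxy group there, attached through oxygen, and the ethyl member has an ethyl group, attached through carbon. Each group is drawn cis to the methyl group on C1. Each product is a five-membered ring of C1, C2, N3, N9 and C5, with the hydrogen still on N9.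

A gap is called only where it is larger than 1.0 kcal/mol; the barriers are told in electronic energy, in the gas phase; the two barriers have one kind of zero: the separated molecules; each structure is the one optimised at B3LYP-D3(BJ)/def2-SVP, whatever the level of its energy. At M06-2X/def2-TZVP, the methoxy member has a barrier of 8.3 kcal/mol and the ethyl member one of 10.8 kcal/mol; between the two lies a gap of 2.5 kcal/mol, the methoxy member being the lower. The methoxy member comes to a barrier of 7.4 kcal/mol at ωB97M-V/def2-TZVP, the ethyl member to one of 9.6 kcal/mol, a gap of 2.2 kcal/mol with the methoxy member as the lower. The change from M06-2X/def2-TZVP to ωB97M-V/def2-TZVP moves the methoxy member's barrier by -0.9 kcal/mol and the ethyl member's by -1.2 kcal/mol: the gap (the ethyl member's barrier less the methoxy member's) goes from +2.5 kcal/mol to +2.2 kcal/mol and so moves by 0.3 kcal/mol. Over 115 counted pairs, made of 134 reactions of this class, a gap moves by 0.2 kcal/mol in the median where a barrier moves by 1.4 kcal/mol (sizes alone), and by 0.4 kcal/mol or less in eight pairs of ten; among the 83 pairs with a called gap at M06-2X/def2-TZVP the order is the same at ωB97M-V/def2-TZVP for 81, the other way round for none and too close to call for 2; the count holds this pair too. Turning to a further pair of the class, the gap at ωB97M-V/def2-TZVP is usually found within 0.4 kcal/mol of the gap at M06-2X/def2-TZVP; a barrier by itself moves by 1.4 kcal/mol in the median, at least twice as far as a gap (0.2 kcal/mol); how true either level is lies outside these numbers. With 0.3 kcal/mol, the move of this pair's gap lies within the 0.4 kcal/mol that eight of ten keep; the order of the two holds, with the methoxy member the lower at M06-2X/def2-TZVP as at ωB97M-V/def2-TZVP.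

How often such an estimate holds was counted on some computed cases of the class; for further cases it may hold less often.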